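Which of the two eliminations of this formate ester, the one to the E-alkene or the one to the Z-alkene, has the lower barrier, and by how much?

Start with the structures as drawn. The E-alkene path begins from `CC(=O)[CH2:3][C@H:6](C(F)(F)F)[O:5][CH:4]=[O:8]`, the Z-alkene path from its mirror image `CC(=O)[CH2:3][C@@H:6](C(F)(F)F)[O:5][CH:4]=[O:8]`. The hand drawn is arbitrary, as either enantiomer can take either path. In both, C6 bears a hydrogen, the trifluoromethyl group and the ester oxygen O5, and it is joined to C3. C3 is a methylene carbon that holds H3 and the acetyl group. O5 is joined to the formyl carbon C4, which carries the carbonyl oxygen O8.

Drawn as reactions, the two paths are `CC(=O)[CH2:3][C@H:6](C(F)(F)F)[O:5][CH:4]=[O:8]>>CC(=O)/[CH:3]=[CH:6]/C(F)(F)F.[O:5]=[CH:4][OH:8]` and `CC(=O)[CH2:3][C@@H:6](C(F)(F)F)[O:5][CH:4]=[O:8]>>CC(=O)/[CH:3]=[CH:6]\C(F)(F)F.[O:5]=[CH:4][OH:8]`. The same atoms take part on each. H3-C3 breaks, C6-O5 breaks and H3-O8 forms, while C3-C6 rises to a double bond, O5-C4 rises to a double bond and C4-O8 drops to a single bond. Each path gives formic acid and an alkene with the acetyl group on C3 and the trifluoromethyl group on C6. The fork lies in the name of that alkene: the two groups stand trans across C3-C6 in the E-alkene `CC(=O)/[CH:3]=[CH:6]/C(F)(F)F` and cis in the Z-alkene `CC(=O)/[CH:3]=[CH:6]\C(F)(F)F`. On both paths the reacting atoms C3, C6, O5, C4, O8 and H3 form a ring of six atoms at the transition state, and in that transition state the acetyl carbonyl is s-cis to the forming C3-C6 double bond.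

The forecaster reasoned that the alkene geometry would be set by the arrangement of the acetyl and trifluoromethyl groups around the forming double bond. The forecaster pictured the two groups pointing away from each other on the E-alkene path. It thought that the acetyl carbonyl could begin to conjugate there with the forming double bond. The forecaster reasoned that on the Z-alkene path the two groups would come onto the same side and approach an eclipsed arrangement. The forecaster expected repulsion between the fluorines and the acetyl oxygen there, and it thought that the acetyl group might twist partly out of conjugation. The forecaster argued that the electronic effects of the two groups on H3 and C6-O5 would be alike on both paths and would largely cancel in the comparison. The forecaster expected that the E-alkene path would have the lower barrier. It judged that the gap would be the size of a developing cis interaction between two such groups.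

The setting, unless another is named: electronic energy, ωB97M-V/def2-TZVP//B3LYP-D3(BJ)/def2-SVP, the gas phase, with a barrier measured from the reactant at its lowest located minimum. The blind forecast that the E-alkene path would have the lower barrier holds: the barrier in electronic energy above the reactant at its lowest located minimum at ωB97M-V/def2-TZVP//B3LYP-D3(BJ)/def2-SVP in the gas phase on the E-alkene path, 45.6 kcal/mol, is lower than that on the Z-alkene path, 52.2 kcal/mol. As for the size of the gap, the blind forecast of 2.5 kcal/mol for the gap by which the E-alkene path would lie below the other, both barriers taken in electronic energy above the reactant at its lowest located minimum at ωB97M-V/def2-TZVP//B3LYP-D3(BJ)/def2-SVP in the gas phase, came out 4.1 kcal/mol too small.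

Setting the two paths side by side, the E-alkene path is favoured over the Z-alkene path, of the paths computed, and the barrier in electronic energy above the reactant at its lowest located minimum at ωB97M-V/def2-TZVP//B3LYP-D3(BJ)/def2-SVP in the gas phase of the E-alkene path lies 6.6 kcal/mol below that of the Z-alkene path. The two sides of each reaction can be compared as well: the reaction energy in electronic energy between the separate, relaxed molecules of the two sides at ωB97M-V/def2-TZVP//B3LYP-D3(BJ)/def2-SVP in the gas phase on the Z-alkene path, 22.9 kcal/mol, is higher than that on the E-alkene path, 17.8 kcal/mol.

Now to the transition states themselves, where by bond order is meant the Wiberg bond order in the IAO basis, at B3LYP-D3(BJ)/def2-SVP. The question at each one is how the drawn bonds stand against one another. The two paths are about the same in the mean share of their change in bond order that the three forming and breaking bonds have made, the share of its change in bond order that H3-C3 has made, the share of its change in bond order that C6-O5 has made and the synchronicity, all at the transition state. The paths part at the bond that forms to oxygen: the share of its change in bond order that H3-O8 has made at the E-alkene transition state, 64%, is smaller than that at the Z-alkene transition state, 70%.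

Within the E-alkene transition state, at the E-alkene transition state, H3-C3 and H3-O8 are about equally far along, and H3-O8 is further along than C6-O5 at the E-alkene transition state. For the two breaking bonds of that structure, at the E-alkene transition state, C6-O5 is less advanced than H3-C3. Turning to the Z-alkene structure, H3-O8 is further along than C6-O5 at the Z-alkene transition state, and H3-C3 is further along than C6-O5 at the Z-alkene transition state.

The barriers can also be read at the level used for the geometries: the barrier in electronic energy above the reactant at its lowest located minimum at B3LYP-D3(BJ)/def2-SVP in the gas phase on the Z-alkene path, 48.1 kcal/mol, is higher than that on the E-alkene path, 41.8 kcal/mol.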